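Question: what happens, bond by bond, when `Cl[C:8]#[N+:4][N-:3]c1ccccc1` meets `C[C:9]#[C:1]C(F)(F)F`, and how high is the barrier on the way to `C[c:9]1[c:8](Cl)[n:4][n:3](-c2ccccc2)[c:1]1C(F)(F)F`?

Answer. At the reactant end of the path the two molecules stand as drawn. One is a chain that runs from the chlorine through C8 and N4 to N3, and N3 carries the phenyl ring. C8 and N4 are joined by a triple bond; N4 carries a formal positive charge and N3 a formal negative charge. In the other molecule, C9 and C1 are joined by a triple bond; C9 carries the methyl group and C1 carries the trifluoromethyl group. As drawn, from left to right, this step is a 1,3-dipolar cycloaddition of a nitrile imine to an alkyne.

The product holds a ring of five atoms: C9, C8, N4, N3 and C1. Read from the drawn structures, two bonds form: C8-C9 joins the carbon with the chlorine to the carbon with the methyl group, and N3-C1 joins the nitrogen with the phenyl ring to the carbon with the trifluoromethyl group. C8-N4 and C9-C1, drawn as triple bonds at the reactant end, are ring bonds at the product end. The chlorine, the phenyl ring, the methyl group and the trifluoromethyl group all stay on their atoms, and N4 carries no group of its own.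

Four things are open. Where on the path does the transition state lie, and how high is it? Do C8-C9 and N3-C1 change together or one after the other? In how many stages does the path run? What is the energy of the reaction as a whole?

By bond order is meant the Wiberg bond order in the IAO basis. Each bond below carries this number beside its length. Barriers are counted from the complex of the two partners; unless something else is named they are given in electronic energy, in the gas phase, at B3LYP-D3(BJ)/def2-SVP.

The atoms to watch are the two pairs that must meet, C8 with C9 and N3 with C1. In the calculation, at 1% of the stretch of the path in which the bonds change the electronic energy at B3LYP-D3(BJ)/def2-SVP in the gas phase is 5.0 kcal/mol above the complex of the two partners, with C8-C9 at 2.61 Å (bond order 0.08), N3-C1 at 2.67 Å (0.06).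

The next place to look is the saddle point itself. Where does it lie? The transition state lies at 18% of the stretch of the path in which the bonds change. The calculation puts the climb to it at a 6.3 kcal/mol barrier in electronic energy above the complex of the two partners at B3LYP-D3(BJ)/def2-SVP in the gas phase. Beside it stands an 8.5 kcal/mol barrier in electronic energy above the complex of the two partners at ωB97M-V/def2-TZVP//B3LYP-D3(BJ)/def2-SVP in the gas phase.

How far have the bond changes come at this saddle point? Judged by how far the bond changes have come, the transition state is early. The question of order between the two new bonds comes next. At the transition state, C8-C9 and N3-C1 are about equally far along. The same two bonds can also be read over the whole stretch. C8-C9 reaches half of its change at 44% of the stretch of the path in which the bonds change, and N3-C1 reaches half of its change at 58% of that stretch.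

And the number of stages? The path runs in one stage.

What remains to read is the pair C8-C9 and N3-C1 at a point toward the close of the stretch, with the atoms of the ring in their places. The optimised path has it that at 97% of the stretch of the path in which the bonds change the electronic energy at B3LYP-D3(BJ)/def2-SVP in the gas phase is 76.1 kcal/mol below the complex of the two partners, with C8-C9 at 1.45 Å (bond order 1.22), N3-C1 at 1.47 Å (1.13).

At 97% of that stretch the path is not yet at its end: the energy there lies 28.8 kcal/mol above the minimum at the product end of the path. The step has a reaction energy in electronic energy between the minima at the two ends of the path at B3LYP-D3(BJ)/def2-SVP in the gas phase that comes to -104.9 kcal/mol.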